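Two bonds have to be made in `FC(F)(F)[C:6]#[N+:1][S-:7].FC(F)(F)[N:5]=[CH2:9]>>FC(F)(F)[C:6]1=[N:1][S:7][N:5](C(F)(F)F)[CH2:9]1`: C6-C9 and S7-N5. Neither partner is drawn as falling apart: C6-N1 goes from a triple bond on the left to a double bond in the ring, and C9-N5 drops to a single bond. Check the drawing atom by atom. On the left, N1 stands between C6 and S7, with the formal positive charge on N1 and the formal negative charge on S7. C6 carries a trifluoromethyl group. In the second partner, N5 carries the other trifluoromethyl group, and C9 is a methylene end with two hydrogens. On the right, S7 is bonded to N1 and N5, while C6 is bonded to N1, C9 and its trifluoromethyl group. C6 is joined to C9 and S7 to N5, so a ring closes. The drawn product holds a five-membered ring, and its formal charges are gone. As drawn, from left to right, this step is a 1,3-dipolar cycloaddition of a nitrile sulfide to an imine. This way round is computed here as a rival to the other one; whether partners of these two kinds take it in an experiment is not said here.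

Energies and distances have to come from the calculation, and its terms want pinning down. What follows is electronic energy at B3LYP-D3(BJ)/def2-SVP in the gas phase wherever nothing else is named, with each barrier counted from the complex of the two partners. By bond order is meant the Wiberg bond order in the IAO basis, by charge the IAO charge.

Where along the way does the saddle point of this path stand? The transition state comes at 37% of the stretch of the path in which the bonds change. Which atoms are to be watched there? C6 with C9, and S7 with N5: how far apart does each pair stand at that spot, and what bond order does it carry? At 37% of the stretch of the path in which the bonds change the electronic energy at B3LYP-D3(BJ)/def2-SVP in the gas phase is 8.5 kcal/mol above the complex of the two partners, with C6-C9 at 2.12 Å (bond order 0.33), S7-N5 at 2.74 Å (0.21).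

How high does the calculation put that saddle point, and what does a second level say? The climb comes out as a barrier of 8.5 kcal/mol in electronic energy above the complex of the two partners at B3LYP-D3(BJ)/def2-SVP in the gas phase. Beside it stands a barrier of 10.4 kcal/mol in electronic energy above the complex of the two partners at ωB97M-V/def2-TZVP//B3LYP-D3(BJ)/def2-SVP in the gas phase.

How far have the bond changes come at the transition state, taken on average? Judged by how far the bond changes have come at the transition state, 29% on average (under 40% early, over 60% late), the transition state is early; the per cent of the stretch says where it lies on the way, which is another measure. Along the path the bonds change in one stage.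

Go on along the path and ask the same of C6-C9 and S7-N5: what lengths and bond orders stand at the next point? At 76% of the stretch of the path in which the bonds change the electronic energy at B3LYP-D3(BJ)/def2-SVP in the gas phase is 12.5 kcal/mol below the complex of the two partners, with C6-C9 at 1.57 Å (bond order 0.92), S7-N5 at 2.32 Å (0.65). At 76% of that stretch the path is not yet at its end: the energy there lies 22.0 kcal/mol above the minimum at the product end of the path. The calculation gives a reaction energy in electronic energy between the minima at the two ends of the path at B3LYP-D3(BJ)/def2-SVP in the gas phase that comes to -34.5 kcal/mol. With the geometries unchanged, a better level, ωB97M-V/def2-TZVP, gives this step a reaction energy of -47.2 kcal/mol.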